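Which bonds have to be made and broken in `O=[C:5]1[CH2:3][CH:7]=[CH:1][C@H:2](c2ncco2)[O:8]1>>O=[C:5]=[O:8].c1coc(/[CH:2]=[CH:1]\[CH:7]=[CH2:3])n1`?

Two bonds have to break, C3-C5 and C2-O8, and no bond has to form between atoms that start apart. The step drawn here, read from left to right, is a retro-hetero-Diels-Alder loss of carbon dioxide from a 3,6-dihydro-2-pyranone to a diene. The reactant is a six-membered ring of C5, C3, C7, C1, C2 and O8, a cyclic ester in which C5 is the carbonyl carbon: it holds an oxygen outside the ring by a double bond and O8 by a single bond. C3 is a methylene group between C5 and the C7-C1 double bond. C2 is the stereocentre; it carries one hydrogen, O8 and an oxazole ring, attached through the oxazole carbon that lies between that ring's nitrogen and oxygen. C5 and O8 leave as carbon dioxide, and O8-C5 rises to a double bond. The four remaining carbons make the diene: C3-C7 rises to a double bond, C7-C1 drops to a single bond, and C1-C2 rises to a double bond, drawn Z, with the oxazole on C2 and C7 on C1 on the same side.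

Every structure stays as optimised in the gas phase; a solvent model changes the energy alone; a barrier is counted from the reactant at its lowest located minimum; every barrier here is an electronic energy at B3LYP-D3(BJ)/def2-SVP. From the gas phase to a conductor-like polarizable continuum model of toluene this step's barrier goes from 37.1 kcal/mol to 35.8 kcal/mol; the shift with the change of medium is -1.3 kcal/mol. With 493 steps of this class counted, the median of the shifts is -1.2 kcal/mol, and -2.2 kcal/mol to -0.4 kcal/mol is the span of eight in ten; this step, itself counted, lies within that span. When a further step of the class is taken up, its barrier in the gas phase less 1.2 kcal/mol stands for the one in the conductor-like model of toluene, plus or minus 1.0 kcal/mol (so far does the span reach from its median); the margin takes up the spread of the shift: how near a continuum model comes to a real solvent is another matter; the margin of this class is larger than half of its median shift (1.0 kcal/mol against 1.2 kcal/mol): in eight of ten counted steps the barrier shifts the same way, by -2.2 kcal/mol at one end and -0.4 kcal/mol at the other. Taking this step as the case, 37.1 kcal/mol less 1.2 kcal/mol is 35.9 kcal/mol; computed in the conductor-like model of toluene, the barrier is 35.8 kcal/mol, so that 0.1 kcal/mol lies between the two, inside the margin; had nothing been taken off, 1.3 kcal/mol would lie between the two. This step's gas-phase barrier is better taken from ωB97M-V/def2-TZVP, which on the same geometries gives 47.0 kcal/mol.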